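Let us begin with what the two paths share, and put it on the board: `CC(=O)[N-:6]/[N+:5](C)=[N:4]/C(F)F` on the left, `N#CC[C:8]#[CH:1]` on the right. On the left, three nitrogens stand in a chain, N6, N5 and N4. N6 carries the acetyl group and the formal negative charge. N5, in the middle, carries a methyl group and the formal positive charge. N4 carries the difluoromethyl group and is joined to N5 by a double bond. On the right, C1 is the terminal carbon with its hydrogen, C8 holds the cyanomethyl group, and a triple bond joins the two carbons.

Each path asks the same thing of these atoms. The two ends of the nitrogen chain, N4 and N6, each take one carbon of the triple bond, and N5 stays in the middle. Two bonds form, both between nitrogen and carbon, and a ring of five atoms closes, three nitrogens and two carbons. In either product N4-N5 drops to a single bond, and C1-C8, drawn triple on the right of our board, is drawn double in the ring. All three ring nitrogens keep their groups, C1 keeps its hydrogen, and the cyano group stands untouched at the end of its side chain.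

The fork lies in the pairing of the atoms. Path 1 leads to `CC(=O)[N:6]1[C:8](CC#N)=[CH:1][N:4](C(F)F)[N:5]1C`, where N4 bonds to C1 and N6 bonds to C8. Path 2 leads to `CC(=O)[N:6]1[CH:1]=[C:8](CC#N)[N:4](C(F)F)[N:5]1C`, where N4 bonds to C8 and N6 bonds to C1. The ring of path 1 has the cyanomethyl group on the carbon joined to N6, the nitrogen with the acetyl group. The ring of path 2 has it on the carbon joined to N4, the nitrogen with the difluoromethyl group.

Three things are open. How far have the new bonds come at each transition state? How high is each barrier? And in what do the two saddle points differ?

We need our terms for the bonds: by bond order is meant the Wiberg bond order in the IAO basis, by charge the IAO charge, at B3LYP-D3(BJ)/def2-SVP. Now we walk along path 1 as far as its saddle point. There, N4-C1 has covered 32% of the way to its product bond order at the transition state of path 1, and N6-C8 has covered 29% of the way to its product bond order. Now the same walk along path 2, with the two carbons exchanged between the ends of the nitrogen chain. Here, N4-C8 has covered 31% of the way to its product bond order at the transition state of path 2, and N6-C1 has covered 30% of the way to its product bond order.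

How high are the two barriers? Energies are given in electronic energy at ωB97M-V/def2-TZVP//B3LYP-D3(BJ)/def2-SVP in the gas phase and a barrier is counted from the separated molecules, unless something else is named. From path 1 to path 2 the barrier in electronic energy above the separated molecules at ωB97M-V/def2-TZVP//B3LYP-D3(BJ)/def2-SVP in the gas phase goes up by 4.2 kcal/mol, from 10.5 kcal/mol to 14.7 kcal/mol. On these barriers, path 1 is favoured over path 2, of the paths computed.

What sets the two transition states apart? Let us take it one question at a time. Does one new bond run ahead of its partner on path 1? N4-C1 and N6-C8 are about equally far along at the transition state of path 1. And on path 2? N4-C8 and N6-C1 are about equally far along at the transition state of path 2. Where along the way do the two saddle points stand? The transition state is early in both paths. What about the ends of the nitrogen chain? The two paths are about the same in the charge on N4 and the charge on N6, all at the transition state.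

The two carbons are the atoms that exchange partners between the paths, and we look at them next. On these carbons we read C1 with a charge of -0.18 e at the transition state of path 1 and C8 with a charge of -0.01 e. Beside these we write C8 with a charge of -0.01 e at the transition state of path 2 and C1 with a charge of -0.20 e.

Next come the two rings themselves, and here the reaction energy in electronic energy between the separate, relaxed molecules of the two sides at ωB97M-V/def2-TZVP//B3LYP-D3(BJ)/def2-SVP in the gas phase on path 1, -69.5 kcal/mol, and that on path 2, -68.6 kcal/mol, are about the same. We close the board with a second pair of barriers, where the barrier in electronic energy above the separated molecules at B3LYP-D3(BJ)/def2-SVP in the gas phase on path 1, 4.0 kcal/mol, is lower than that on path 2, 8.2 kcal/mol.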